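`O=[S@:6]1[CH2:9][CH:2]=[CH:5][C@@H:7](c2ccc(Br)cc2)[O:1]1>>O=[S:6]=[O:1].Brc1ccc(/[CH:7]=[CH:5]/[CH:2]=[CH2:9])cc1`

`O=[N+]([O-])c1cccc([C@H:7]2[CH:5]=[CH:2][CH2:9][S@@:6](=O)[O:1]2)c1>>O=[N+]([O-])c1cccc(/[CH:7]=[CH:5]/[CH:2]=[CH2:9])c1.O=[S:6]=[O:1]`

The two reactions drawn here belong to one class: read from left to right, each is a retro-hetero-Diels-Alder loss of sulfur dioxide from a sultine to a diene.

Same core in the 4-bromophenyl member and the 3-nitrophenyl member: a six-membered ring running O1, S6, C9, C2, C5, C7 and back to O1. S6 is a ring sulfur bonded to O1 and C9, and it carries one further oxygen outside the ring. C9 is a methylene. C2 and C5 share the ring's one carbon-carbon double bond. C7 bears one hydrogen and an aryl group.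

Two bonds break in both: C9-S6 and C7-O1. As drawn, no bond forms between atoms that were unbonded in the ring. The remaining drawn changes stay among bonded neighbours: C9-C2 rises to a double bond, C5-C7 rises to a double bond, C2-C5 drops to a single bond, and O1-S6 rises to a double bond.

The group that changes is the aryl group on C7, an atom that loses its bond to O1. In the 4-bromophenyl member, that ring carries bromine para to the attachment point at C7. In the 3-nitrophenyl member, it carries a nitro group meta to that point. Each of these substituents stands further off from the reacting atoms, out on the aryl ring.

The products are sulfur dioxide, built from S6, O1 and the outer oxygen, and an open-chain diene running C9, C2, C5, C7. C9 is its terminal methylene, and the aryl group stays on C7, at a trans double bond.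

One set of geometries, from B3LYP-D3(BJ)/def2-SVP, serves both kinds of energy, and the harmonic frequencies come from there too; at 1.0 kcal/mol or less a gap counts as too close to call; every barrier below is computed at B3LYP-D3(BJ)/def2-SVP in the gas phase; both members' barriers are counted from the reactant at its lowest located minimum; the free energies are for 298.15 K, each molecule taken as an ideal gas at 1 atm.

The 4-bromophenyl member's barrier stands at 16.4 kcal/mol and the 3-nitrophenyl member's at 17.2 kcal/mol in electronic energy; the gap, 0.8 kcal/mol, is too close to call.

In free energy one finds a barrier of 14.2 kcal/mol for the 4-bromophenyl member and of 15.3 kcal/mol for the 3-nitrophenyl member; between the two lies a gap of 1.1 kcal/mol, the 4-bromophenyl member being the lower.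

The 4-bromophenyl member's barrier moves by -2.2 kcal/mol from electronic energy to free energy, the 3-nitrophenyl member's by -1.9 kcal/mol; the gap, the 3-nitrophenyl member's barrier less the 4-bromophenyl member's, goes from +0.8 kcal/mol to +1.1 kcal/mol: a move of 0.3 kcal/mol.

Across 289 counted pairs of 249 reactions in this class, the same change of the kind of energy moves a barrier by 1.9 kcal/mol in the median and a pair's gap by 0.3 kcal/mol, sizes without sign; eight of ten gaps move by 0.6 kcal/mol or less; of the 148 pairs whose gap is called in electronic energy, the order in free energy is the same in 138, the reverse in none and too close to call in 10; the count takes in this pair too.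

Where a further pair of the class comes in, the estimate of the gap in free energy is the gap in electronic energy, to within 0.6 kcal/mol in eight cases of ten; a barrier by itself moves by 1.9 kcal/mol in the median, at least twice as far as a gap (0.3 kcal/mol); these numbers leave aside how near the harmonic treatment comes to the truth.

This pair's gap moves by 0.3 kcal/mol, within the allowance of 0.6 kcal/mol; too close to call in electronic energy, the pair's order is called in free energy: the 4-bromophenyl member has the lower barrier.

How often such an estimate holds was counted on some computed cases of the class; for further cases it may hold less often.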